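What happens to the atoms in this step, and where does its barrier stand among the steps of its class?

Take the groups on the reacting atoms straight from the drawing: `C[Si](C)(C)C[CH2:4][CH2:3][S@:6](C)=[O:7]>>C[S:6][OH:7].C[Si](C)(C)C[CH:4]=[CH2:3]`. As drawn, from left to right, this step is a sulfoxide syn elimination.

The reactant `C[S@:6](=[O:7])[CH2:3][CH2:4]C[Si](C)(C)C` is an unbranched chain of three methylene carbons between two heteroatoms. At one end sits the sulfur S6, which carries a methyl group and the oxygen O7, drawn doubly bonded to it, and which is a stereocentre as drawn. At the other end sits silicon, which carries three methyl groups. Of the three methylene carbons, two react. C3 is the one bonded to S6, and its two hydrogens stay where they are. C4 is its neighbour in the chain, and it carries H4, one further hydrogen and the methylene carbon that leads on to the silicon. The silicon stands two bonds from C4, and none of its own bonds is among those that change.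

Five atoms take part: H4, C4, C3, S6 and O7. Two bonds break and one forms. H4-C4 breaks and H4-O7 forms, which passes the hydrogen from carbon to the oxygen on sulfur. C3-S6 breaks, which takes the sulfur off the chain. C4-C3 rises to a double bond, and S6-O7 drops to a single bond.

Two molecules result: `C[S:6][OH:7]`, whose O7 now bears the former H4, and `C=CC[Si](C)(C)C`, whose new double bond stands at the end of the chain, next to the methylene carbon that carries the silicon.

Electronic energies in the gas phase, barriers from the reactant at its lowest located minimum; both levels on geometries from B3LYP-D3(BJ)/def2-SVP. This step's barrier is 22.5 kcal/mol at B3LYP/def2-SVP and 25.0 kcal/mol at B3LYP-D3(BJ)/def2-SVP: it moves by +2.5 kcal/mol. The class's own record, 62 steps computed alike: a median move of +0.7 kcal/mol, eight of ten from -0.3 kcal/mol to +1.4 kcal/mol: this step lies over the upper end of that span. A next step of this class computed alike: its barrier at B3LYP/def2-SVP plus the class's median, give or take 1.0 kcal/mol, is what to expect at B3LYP-D3(BJ)/def2-SVP: it held in eight of ten or more of these steps. This step's own sum, 23.2 kcal/mol, misses its barrier at B3LYP-D3(BJ)/def2-SVP by 1.8 kcal/mol: more than the allowance; with nothing added the two barriers lie 2.5 kcal/mol apart; this step is itself among the 62 steps counted. B3LYP-D3(BJ)/def2-SVP puts this step's barrier too low: on the same geometries ωB97M-V/def2-TZVP gives 35.4 kcal/mol.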